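Which groups sit on the reacting atoms? The step as drawn is `O=[S@:4](c1ccccc1F)[O:7][CH2:2][CH:5]=[CH2:9]>>O=[S:4](c1ccccc1F)([CH2:9][CH:5]=[CH2:2])=[O:7]`.

As drawn, from left to right, this step is a [2,3] rearrangement of an allyl sulfinate to an allyl sulfone.

What does the reactant carry at each reacting atom? S4 is drawn with a defined configuration and bears three groups: a phenyl ring with a fluorine ortho to sulfur, an unlabelled doubly bonded oxygen, and O7. O7 links S4 to the allyl chain. In that chain C2 is a methylene carbon bonded to O7, C5 is a methine carbon, and C9 is the methylene end, doubly bonded to C5.

Which bonds change? C9-S4 forms and C2-O7 breaks. C5-C2 rises to a double bond, C9-C5 drops to a single bond, and O7-S4 rises to a double bond. At the saddle point S4, O7, C2, C5 and C9 form a ring of five atoms.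

What is new in the product? In `O=[S:4](c1ccccc1F)([CH2:9][CH:5]=[CH2:2])=[O:7]`, S4 bears two doubly bonded oxygens and a new bond to carbon, and C2 is now the methylene end of the allyl chain.

In the steps of this class one molecule passes through the saddle point; either barrier is a height above the reactant at its lowest located minimum; energies, harmonic frequencies and geometries are from B3LYP-D3(BJ)/def2-SVP, gas phase.

The energy that vibrations keep at absolute zero, the zero-point energy, differs between starting point and saddle point: that difference is added to the electronic barrier.

A barrier of 35.3 kcal/mol with zero-point energy stands beside this step's electronic barrier of 36.4 kcal/mol: the correction is -1.1 kcal/mol.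

-1.2 kcal/mol is the median correction over 98 of the class's steps, and -1.5 kcal/mol to -0.9 kcal/mol holds four in five of them; the step told here lies inside that range.

An estimate for a further step of the class: its electronic barrier with 1.2 kcal/mol taken off, give or take 0.3 kcal/mol; at least four counted steps in five bear that out.

Here: 36.4 kcal/mol less 1.2 kcal/mol leaves 35.2 kcal/mol, against 35.3 kcal/mol computed: 0.1 kcal/mol apart, inside the margin.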